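Take the two partners on the board: `COC(=O)C[C:9]#[N+:7][S-:8].c1cc([CH:6]=[CH2:4])cs1>>COC(=O)C[C:9]1=[N:7][S:8][CH2:4][C@H:6]1c1ccsc1`. What sits on the reacting atoms? On the left, C9 carries a methylene group, and that methylene carries the methyl ester group. C9 is triply bonded to N7, and N7 is bonded to S8, the end of the chain. As drawn, N7 bears a formal plus charge and S8 a formal minus charge, and S8 has no other neighbour. On the right stands a vinyl group: C6 bears one hydrogen and the thiophene ring, and C4 is a bare methylene end. The ring carbon that holds C6 has no bond to the ring sulfur. You therefore find the ester group one carbon away from C9, and the thiophene ring directly on C6.

Which ends meet? Read the product round its new ring: C9, N7, S8, C4, C6, and back to C9. The new ring in the product is five-membered, with one sulfur, one nitrogen and three carbons. C9-C6 forms and S8-C4 forms, which places the bare methylene end on sulfur. Two bonds form and none breaks outright. C9-N7 drops to a double bond, and C6-C4 drops to a single bond. The formal charges of the left partner are gone from the product. What becomes of C6? It now has four different neighbours, and the product is drawn with one configuration there. The ester group and the thiophene ring are drawn unchanged on both sides of the arrow. How high is the barrier of this step?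

Energies are electronic, at B3LYP-D3(BJ)/def2-SVP; the barrier is counted from the complex of the two partners; each number in a solvent rests on single points at the gas-phase geometries and is set against the gas phase; 0.5 kcal/mol or less counts as about the same. For this step the calculation gives a barrier of 12.7 kcal/mol in the gas phase. In the conductor-like model acetonitrile raises the barrier by 0.8 kcal/mol and toluene raises it by 0.3 kcal/mol: the second counts as about the same as in the gas phase. In SMD acetonitrile raises the barrier by 0.7 kcal/mol and toluene raises it by 0.5 kcal/mol: the second counts as about the same as in the gas phase. Which of the two continuum models is used, the conductor-like one or SMD, moves the barrier by no more than 0.5 kcal/mol for either solvent. Charges are IAO charges. The labelled atoms are C9, N7 and S8 of the chain on the left and C6 and C4 of the vinyl group, and at them C9-C6 and S8-C4 form, C9-N7 drops to a double bond and C6-C4 drops to a single bond. Signs aside, the labelled atoms bear about as much charge at the transition state as at the reactant end of the path. Take 100 steps computed alike whose labelled atoms bear about as much charge, signs aside, at the transition state: acetonitrile in the conductor-like model lowers the barrier in 46 of them, leaves it about the same in 36 and raises it in 18; this step is among the 18 with the higher barrier; in SMD acetonitrile raises this step's barrier.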